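The forecaster thought first of the orbital shapes of the two molecules in the drawn reaction. That reaction is `Cl[C:8]#[N+:3][N-:2]c1ccccc1.COB(OC)[C:4]#[CH:7]>>COB(OC)[c:4]1[c:8](Cl)[n:3][n:2](-c2ccccc2)[cH:7]1`. As drawn, from left to right, this step is a 1,3-dipolar cycloaddition of a nitrile imine to an alkyne. Partner A is `Cl[C:8]#[N+:3][N-:2]c1ccccc1`, which bears N2, N3 and C8, and partner B is `[CH:7]#[C:4]B(OC)OC`, which bears C4 and C7. On the left, C8 carries a chlorine atom and shares a triple bond with N3, which bears a formal positive charge. N3 is bonded to N2, which bears a formal negative charge and carries a phenyl ring. In the other molecule, C4 and C7 share a triple bond; C4 carries the boron atom with its two methoxy groups, and C7 carries a hydrogen. On the right, the five atoms C4, C8, N3, N2 and C7 make up one ring. Two bonds form, C8-C4 and N2-C7. The chlorine stays on C8, the boron group on C4 and the phenyl ring on N2.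

The forecaster reasoned that the empty p orbital on boron would conjugate with the pi system of the triple bond. The occupied pi orbital of partner B should then have its largest lobe on C4. The accepting orbital of partner A should be concentrated on C8. The forecaster concluded that the C8-C4 contact would be the leading interaction and that the N2-C7 contact would lag behind. It expected C8-C4 to be the shorter of the two distances at the transition state, and it expected N2-C7 to be the longer. The forecaster judged that a nitrile imine would be a reactive dipole and that a boron-activated triple bond would be a good partner for it. It assumed that the preformed complex would already have paid for translational entropy. It argued that the strongly exergonic formation of the ring would help as well. The forecaster inferred its figure for the barrier from these three points. The forecaster judged the transition state to be early because the product should lie so much lower in energy and both new bonds should still be long.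

The calculated account starts with the frontier orbitals of the two separate molecules. Partner A has the HOMO of partner A at -6.1 eV at B3LYP-D3(BJ)/def2-SVP and the LUMO of partner A at -2.4 eV at B3LYP-D3(BJ)/def2-SVP. Partner B has the HOMO of partner B at -7.7 eV at B3LYP-D3(BJ)/def2-SVP and the LUMO of partner B at -0.4 eV at B3LYP-D3(BJ)/def2-SVP. Pairing the occupied orbital of each molecule with the empty orbital of the other leaves two gaps to compare. The gap from the HOMO of partner A to the LUMO of partner B at B3LYP-D3(BJ)/def2-SVP, 5.7 eV, is larger than the gap from the HOMO of partner B to the LUMO of partner A at B3LYP-D3(BJ)/def2-SVP, 5.3 eV.

The transition state has a single imaginary frequency of 264i cm-1. Its height is the next question. For every energy that comes next, the level is B3LYP-D3(BJ)/def2-TZVP//B3LYP-D3(BJ)/def2-SVP in the gas phase, the energies are given in free energy (low modes after Grimme, 1 atm) and a barrier is counted from the complex of the two partners, unless something else is named. The climb to this transition state comes out as a barrier of 8.6 kcal/mol above the complex of the two partners, in free energy (low modes after Grimme, 1 atm) at B3LYP-D3(BJ)/def2-TZVP//B3LYP-D3(BJ)/def2-SVP in the gas phase. The blind forecast of 16.0 kcal/mol for the barrier in free energy (low modes after Grimme, 1 atm) above the complex of the two partners at B3LYP-D3(BJ)/def2-TZVP//B3LYP-D3(BJ)/def2-SVP in the gas phase was 7.4 kcal/mol too high. The path ends at the product with a reaction energy that comes to -88.9 kcal/mol between the minima at the two ends of the path, in free energy (low modes after Grimme, 1 atm) at B3LYP-D3(BJ)/def2-TZVP//B3LYP-D3(BJ)/def2-SVP in the gas phase.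

The geometry of the transition state comes next, one forming bond at a time. The optimised structure has a C8-C4 distance of 2.41 Å at the transition state. The forecast of 2.20 Å for C8-C4 was 0.21 Å too short. The nitrogen-carbon contact shows an N2-C7 distance of 2.34 Å. The forecast of 2.50 Å for N2-C7 was 0.16 Å too long. The guess that C8-C4 would be the shorter of the two distances did not hold. The finished ring has a C8-C4 distance of 1.43 Å at the product end of the path and an N2-C7 distance of 1.36 Å. Both contacts take part in the motion across the transition state: C8-C4 makes up 47% of the stretching of the two forming bonds in the imaginary mode, and N2-C7 makes up 53% of the stretching of the two forming bonds in the imaginary mode. Along the path the bonds change in one stage, and along the path N2-C7 and C8-C4 change together.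

The electronic side of the same structure needs a convention: the bond orders are of Wiberg's kind, in the IAO basis and the charges are IAO charges, at B3LYP-D3(BJ)/def2-SVP. On the chlorine-bearing carbon, the path starts with C8 with a charge of -0.13 e at the reactant end of the path and reaches C8 with a charge of -0.05 e at the transition state. On the phenyl-bearing nitrogen, it starts with N2 with a charge of -0.16 e at the reactant end of the path and reaches N2 with a charge of -0.15 e at the transition state. The two forming bonds show a C8-C4 bond order of 0.18 and an N2-C7 bond order of 0.20. The bonds of the old framework show an N3-N2 bond order of 1.42, a C8-N3 bond order of 2.00 and a C4-C7 bond order of 2.62. Measured against the whole path, C8-C4 stands at 14% of its change in bond order, and N2-C7 stands at 16% of its change in bond order. At the transition state, N2-C7 and C8-C4 are about equally far along. The two forming bonds have made 15% of their change in bond order on average at the transition state. On the position of this structure along the path, the blind forecast that the transition state would be early holds: the transition state is early.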